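What happens, bond by bond, when this bridged lactone gives up carbon dioxide in `CO[C:2]1=[C:8](C)[C@H:9]2[C:6](=O)[O:11][C@:10]1(C(F)(F)F)[CH:1]=[CH:5]2>>O=[C:6]=[O:11].CO[c:2]1[c:10](C(F)(F)F)[cH:1][cH:5][cH:9][c:8]1C`?

Start with what the drawing shows. C10 carries the trifluoromethyl group and O11, and its neighbour C2 carries the methoxy group. C9 carries a hydrogen and C6, the carbonyl carbon of the bridge, and its neighbour C8 carries a methyl group. A double bond joins C1 and C5, and another joins C2 and C8. The bridge from O11 to C6 links C10 to C9. Two bonds break, C9-C6 and C10-O11, and the ring left behind is the benzene ring of the product.

The step drawn here, read from left to right, is a retro-Diels-Alder loss of carbon dioxide from the bicyclic adduct of a 2-pyrone and an alkyne.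

From these structures alone, one would expect C9-C6 and C10-O11 to break in one stage. The forecaster reasoned that the pull toward the benzene ring would be strong and that no diradical or zwitterion would have a place to rest. The two bonds should still break out of step. The forecaster argued that C10-O11 would be the weaker bond and that O11 could carry charge as the fragment departed. The forecaster thought that C9-C6 would be the more reluctant bond, since C6 had to become the linear carbon of carbon dioxide. C10-O11 should therefore change before C9-C6. The trifluoromethyl group on C10 should resist positive character there and should hold the barrier up. The forecaster reasoned that the strongly downhill reaction would push the transition state toward the reactant side. It concluded that these effects would balance in a central transition state.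

Let us now follow the path from the reactant end. The level is B3LYP-D3(BJ)/def2-SVP in the gas phase and the energies are given in electronic energy, unless something else is named; a barrier is counted from the minimum at the reactant end of the path. By bond order is meant the Wiberg bond order in the IAO basis, by charge the IAO charge.

For C9-C6 and C10-O11, 24% into the stretch of the path in which the bonds change, the electronic energy at B3LYP-D3(BJ)/def2-SVP in the gas phase stands at 13.5 kcal/mol above the minimum at the reactant end of the path; C9-C6 is 1.64 Å long (bond order 0.78), C10-O11 is 1.81 Å long (0.61).

Where does the transition state lie? The transition state comes at 35% of the stretch of the path in which the bonds change. The blind forecast that the transition state would be central does not hold: judged by how far the bond changes have come at the transition state, 39% on average (under 40% early, over 60% late), the transition state is early; the per cent of the stretch says where it lies on the way, which is another measure.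

How high does the path go? The calculation gives a barrier in electronic energy above the minimum at the reactant end of the path at ωB97M-V/def2-TZVP//B3LYP-D3(BJ)/def2-SVP in the gas phase that comes to 20.8 kcal/mol. Beside it stands a barrier in electronic energy above the minimum at the reactant end of the path at B3LYP-D3(BJ)/def2-SVP in the gas phase that comes to 15.4 kcal/mol. The blind forecast of 28.0 kcal/mol for the barrier in electronic energy above the minimum at the reactant end of the path at B3LYP-D3(BJ)/def2-SVP in the gas phase came out 12.6 kcal/mol too high.

Do C9-C6 and C10-O11 change together or one after the other? The blind forecast that C10-O11 would change before C9-C6 along the path holds: along the path C9-C6 lags behind C10-O11. C10-O11 is half changed at 35% of the stretch of the path in which the bonds change, and C9-C6 is half changed at 51% of that stretch.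

As for the shape of the path, the blind forecast that the path would run in one stage holds: the path runs in one stage.

Turning again to C9-C6 and C10-O11, 74% into the stretch of the path in which the bonds change, the electronic energy at B3LYP-D3(BJ)/def2-SVP in the gas phase stands at 4.3 kcal/mol below the minimum at the reactant end of the path; C9-C6 is 2.12 Å long (bond order 0.21), C10-O11 is 2.20 Å long (0.07).

At 74% of that stretch the path is not yet at its end: the energy there lies 50.5 kcal/mol above the minimum at the product end of the path. The step has a reaction energy of -54.8 kcal/mol in electronic energy between the minima at the two ends of the path at B3LYP-D3(BJ)/def2-SVP in the gas phase.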